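`N[C:5](=O)[CH2:2]/[C:9](O)=[CH:7]/O`

In both reactants the carboxamide carbon C5 is bonded to the methylene carbon C2, and C2 is bonded to C9, which bears a hydroxyl group and a double bond to C7. The one difference sits on C7, an atom that gains a bond: `N[C:5](=O)[CH2:2]/[C:9](O)=[CH:7]/O` has a hydroxy group there and `C/[CH:7]=[C:9](\O)[CH2:2][C:5](N)=O` has a methyl group. C2, C5 and C9 carry the same groups in both members. In each member C2-C5 breaks, C5-C9 forms, C2-C7 closes a three-membered ring and C9-C7 drops to a single bond, giving `NC(=O)C1(O)CC1O` and `CC1CC1(O)C(N)=O`. At the transition state the reacting atoms form a ring of four atoms.

The forecaster reasoned that an oxygen lone pair on C7 would support that reacting centre better than a methyl group could. The forecaster expected the hydroxy group to make the alkene more electron rich, which would make C9 a better partner for C5. The forecaster concluded that the hydroxy member would react more easily, and it guessed how wide the gap would be. For the energies, the level is ωB97M-V/def2-TZVP//B3LYP-D3(BJ)/def2-SVP in the gas phase and the energies are given in electronic energy, unless something else is named; a barrier is counted from the minimum at the reactant end of the path. The blind forecast that the hydroxy member would have the lower barrier holds: the barrier in electronic energy above the minimum at the reactant end of the path at ωB97M-V/def2-TZVP//B3LYP-D3(BJ)/def2-SVP in the gas phase for the methyl member, 81.1 kcal/mol, is higher than that for the hydroxy member, 75.7 kcal/mol. On the size of the difference, the blind forecast of 3.0 kcal/mol for the gap by which the hydroxy member would lie below the other, both barriers taken in electronic energy above the minimum at the reactant end of the path at ωB97M-V/def2-TZVP//B3LYP-D3(BJ)/def2-SVP in the gas phase, came out 2.4 kcal/mol too small. In the calculation, the barrier in electronic energy above the minimum at the reactant end of the path at ωB97M-V/def2-TZVP//B3LYP-D3(BJ)/def2-SVP in the gas phase of the hydroxy member lies 5.4 kcal/mol below that of the methyl member.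

The transition states can now be read bond by bond, and the bond orders are of Wiberg's kind, in the IAO basis, at B3LYP-D3(BJ)/def2-SVP. C2-C7 carries the changed group at its C7 end, and the reading starts there. The two members are about the same in the share of its change in bond order that C2-C7 has made and the synchronicity, all at the transition state. The next bond to ask about is C5-C9, the other new bond. For this bond, the share of its change in bond order that C5-C9 has made at the transition state of the methyl member, 73%, is smaller than that at the transition state of the hydroxy member, 81%. The bond that breaks is C2-C5. Here the share of its change in bond order that C2-C5 has made at the transition state of the hydroxy member, 15%, is larger than that at the transition state of the methyl member, 8%. Taken member by member, C5-C9 is further along than C2-C7 at the transition state of the hydroxy member, and C2-C7 is further along than C2-C5 at the transition state of the hydroxy member. At the transition state of the methyl member, C5-C9 is further along than C2-C7, and at the transition state of the methyl member, C2-C7 is further along than C2-C5. Over the whole bond set, the mean share of their change in bond order that the three forming and breaking bonds have made at the transition state of the methyl member, 40%, is smaller than that at the transition state of the hydroxy member, 46%, and the transition state is central in both members. For the products, the reaction energy in electronic energy between the minima at the two ends of the path at ωB97M-V/def2-TZVP//B3LYP-D3(BJ)/def2-SVP in the gas phase for the methyl member, 3.8 kcal/mol, is lower than that for the hydroxy member, 5.7 kcal/mol. Two further barriers complete the comparison. The calculation shows a barrier of 78.3 kcal/mol in electronic energy above the minimum at the reactant end of the path at B3LYP-D3(BJ)/def2-SVP in the gas phase for the hydroxy member. Beside it stands a barrier of 83.8 kcal/mol in electronic energy above the minimum at the reactant end of the path at B3LYP-D3(BJ)/def2-SVP in the gas phase for the methyl member.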